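What could the forecaster see, and what could it not? It had the structures and the two bonds that change, and it had no number from the calculation. The step as drawn is `O=C(OC)c1nn(C[N:5](Cn2nc(nc2)C(=O)OC)CCC[CH2:2][Br:7])cn1>>n1c(ncn1C[N+:5]1(Cn2nc(nc2)C(OC)=O)CCC[CH2:2]1)C(=O)OC.[Br-:7]`. What happens here is a displacement of bromide by an amine of the same chain, which closes a ring. In the reactant N5 carries two methylene arms, each bonded to a triazole ring that bears an ester group, and a four-carbon chain whose terminal carbon C2 holds Br7. N5-C2 forms and C2-Br7 breaks. The product has a five-membered ring around a positively charged nitrogen, and a bromide ion stands beside it.

What could be argued from that alone? The forecaster reasoned that two neutral groups would become a tightly held cation and anion. In the gas phase only their mutual attraction should stabilise those charges, and that should push the barrier up and stretch C2-Br7 in the transition state. The forecaster judged N5 a poor nucleophile. It reasoned that the electron-poor triazoles on the two arms would pull density from the lone pair. The forecaster thought that this weakness would put the barrier above that of simple amines closing this way in the gas phase. It reasoned that internal charge stabilisation would pull the barrier back down. It expected C2-Br7 to be stretched beyond its normal length at the transition state. It expected N5-C2 to remain clearly longer than a finished bond there.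

Those are arguments, and a number has to test each one.

The origin of energies and geometries is OrbMol v2 (a neural network potential). The measure is gas-phase free energy (298 K, 1 atm, low modes after Grimme), from the minimum on the reactant side.

How high is the climb? The calculation puts it at a barrier of 37.1 kcal/mol. The blind guess of 28.0 kcal/mol for the barrier lies 9.1 kcal/mol under the calculated value. And what separates the two sides of the step? Here the answer is a reaction energy that comes to 7.6 kcal/mol from start to end of the path, with the products still together as an ion pair. The barrier rests on a single starting conformer.

Next comes the saddle point itself, and a sceptic wants to know how strongly each of the two bonds binds there. The Wiberg bond orders are those of GFN2-xTB. The computed structure has N5-C2 with a bond order of 0.39 in the transition state, and beside it C2-Br7 with a bond order of 0.48.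

Bond orders alone leave the distances open, so what do the lengths say? The breaking bond needs two numbers. The reactant has C2-Br7 measuring 1.95 Å at the reactant end. The transition state has C2-Br7 of length 2.63 Å at the transition state. The guess of 2.62 Å for C2-Br7 is 0.01 Å shorter than the calculated value.

The forming bond needs two numbers of its own. The product has N5-C2 measuring 1.53 Å at the path's end. In the transition state the computed geometry has N5-C2 at 1.91 Å in the transition state. The guess of 2.00 Å for N5-C2 is 0.09 Å longer than the calculated value. The potential approximates ωB97M-V/def2-TZVPD. The uphill reaction energy belongs to the gas phase. A polar solvent stabilises the ammonium and bromide ions, and there such a ring closure runs downhill.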